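The reaction `C[c:4]1[c:1](N)[n:5]o[c:7]1O>>C[C:4]1=[C:1](N)[N:5]2O[C:7]21O` starts from a five-membered aromatic ring in which a methyl group sits on C4, an amino group on C1 and a hydroxy group on C7, while N5 lies next to the ring oxygen. A carbon-nitrogen bond forms, an aromatic carbon-carbon bond becomes a double bond, an aromatic carbon-carbon bond becomes a single bond, an aromatic carbon-nitrogen bond becomes a single bond, an aromatic carbon-oxygen bond becomes a single bond and an aromatic nitrogen-oxygen bond becomes a single bond: this step and the other members of its class, steps that start from one molecule, taken from two public data sets and computed anew, share this pattern of bonds. For the class it counts which bonds change and which of them share an atom, nothing else in the molecule; no member has more than 10 non-hydrogen atoms. In the reactant the ring runs from C4 through C1, N5 and the oxygen to C7 and back to C4, so C7 and N5 are linked through the oxygen on one side and through C4 and C1 on the other. The new bond C7-N5 forms between these two ring atoms. C7-C4 drops to a single bond, C1-C4 rises to a double bond and C1-N5 drops to a single bond. The product is bicyclic, with C7-N5 as the edge shared by two new rings: a three-membered ring of C7, N5 and the oxygen, and a four-membered ring of C7, N5, C1 and C4. C7 now bears the hydroxy group, the oxygen, N5 and C4, all by single bonds; N5 bears C1, the oxygen and C7; C1 and C4, with the amino and the methyl group, form the ends of the double bond. One level throughout, B3LYP-D3(BJ)/def2-SVP, gas phase, geometries and harmonic frequencies included; in this class one molecule passes through the saddle point; each barrier is taken from the minimum at the reactant end of the path. A barrier with zero-point energy is the electronic barrier plus the change in the energy that vibrations retain at absolute zero. In electronic energy the barrier is 77.9 kcal/mol, with zero-point energy 75.4 kcal/mol: this step's correction comes to -2.5 kcal/mol. In the 32 steps counted for this class the median correction is -3.2 kcal/mol, four in five from -3.6 kcal/mol to -2.5 kcal/mol; this step's correction lies at the upper end of that range. With 3.2 kcal/mol taken off, the electronic barrier met the barrier with zero-point energy within 0.7 kcal/mol in at least four of five counted steps; the same serves for a further step of the class. Tried on this step: 77.9 kcal/mol with 3.2 kcal/mol taken off comes to 74.7 kcal/mol; the calculation gives 75.4 kcal/mol: 0.7 kcal/mol off, inside the margin.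

How often such an estimate holds was counted on some computed cases of the class; for further cases it may hold less often.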